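`[H]/N=[N+:1]1/C(=N/[H])[CH-:6][CH2:8]1`

C8-N1 breaks, and that is the one bond I have to cut. Next to it, C6-C8 rises to a double bond. Nothing new has to form.

Let me look at what I start from: `[H]/N=[N+:1]1/C(=N/[H])[CH-:6][CH2:8]1`. It is a four-membered ring. N1 carries the formal positive charge and an exocyclic nitrogen double bond. C6 carries the formal negative charge. C8 is the methylene that links C6 and N1. Between N1 and C6, on the other side of the ring, lies the carbon with the imine group.

Now I open it. The ring is cut at the methylene. The electron pair drawn on C6 goes into the bond to C8. Both formal charges vanish. I arrive at `[H]/N=C([CH:6]=[CH2:8])/[N:1]=N/[H]`, an open chain with a vinyl group on the imine carbon and N1 now in a neutral nitrogen-nitrogen double bond. One step, one bond cut.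

The saddle point and the two minima beside it were optimised at B3LYP-D3(BJ)/def2-SVP. All other levels are single points on those structures.

What do I want to know? How high is the barrier at the level of the geometries? What does each of the other levels do to that number? And what does the dispersion term contribute?

I need a convention before any number. In what comes next, energies are given in electronic energy at B3LYP-D3(BJ)/def2-SVP in the gas phase, unless something else is named, and a barrier is counted from the minimum at the reactant end of the path.

I start with the dispersion term, staying with the small basis. At B3LYP-D3(BJ)/def2-SVP, in electronic energy, the D3(BJ) dispersion term moves the barrier, counted from the minimum at the reactant end of the path, by 0.0 kcal/mol, which counts as about the same.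

Now I turn to the next level in line. The calculation finds that going from B3LYP-D3(BJ)/def2-SVP to M06-2X/def2-TZVP//B3LYP-D3(BJ)/def2-SVP, in electronic energy in the gas phase, raises the barrier, counted from the minimum at the reactant end of the path, by 2.0 kcal/mol.

One level is left. Here going from B3LYP-D3(BJ)/def2-SVP to ωB97M-V/def2-TZVP//B3LYP-D3(BJ)/def2-SVP, in electronic energy in the gas phase, raises the barrier, counted from the minimum at the reactant end of the path, by 1.1 kcal/mol.

Those are the shifts. Now the barriers themselves, in the same order of levels.

For the ring opening at the level of the geometries I get a barrier in electronic energy above the minimum at the reactant end of the path at B3LYP-D3(BJ)/def2-SVP in the gas phase that comes to 9.7 kcal/mol.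

With the dispersion term left out, the single points yield a barrier in electronic energy above the minimum at the reactant end of the path at B3LYP/def2-SVP//B3LYP-D3(BJ)/def2-SVP in the gas phase that comes to 9.6 kcal/mol.

Then comes a barrier in electronic energy above the minimum at the reactant end of the path at M06-2X/def2-TZVP//B3LYP-D3(BJ)/def2-SVP in the gas phase that comes to 11.6 kcal/mol.

The list closes with a barrier in electronic energy above the minimum at the reactant end of the path at ωB97M-V/def2-TZVP//B3LYP-D3(BJ)/def2-SVP in the gas phase that comes to 10.7 kcal/mol.

Now the other end of the path. How does the open chain stand against the ring? I take the same four levels again.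

The step has a reaction energy in electronic energy between the minima at the two ends of the path at B3LYP-D3(BJ)/def2-SVP in the gas phase that comes to -37.7 kcal/mol.

Beside it stands a reaction energy in electronic energy between the minima at the two ends of the path at B3LYP/def2-SVP//B3LYP-D3(BJ)/def2-SVP in the gas phase that comes to -37.6 kcal/mol.

The third entry is a reaction energy in electronic energy between the minima at the two ends of the path at M06-2X/def2-TZVP//B3LYP-D3(BJ)/def2-SVP in the gas phase that comes to -41.4 kcal/mol.

The fourth entry is a reaction energy in electronic energy between the minima at the two ends of the path at ωB97M-V/def2-TZVP//B3LYP-D3(BJ)/def2-SVP in the gas phase that comes to -42.9 kcal/mol.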